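`[Pd+:4](<-[OH:5][B-:1](O)(O)[c:2]1sccc1)(<-[P:3](C(C)(C)C)(C)C(C)(C)C)[c:6]1c(F)cc(cc1F)-c1c2c(n(n1)[C@@H]1O[C@H](CO)[C@@H](O)[C@H]1O)ncnc2N`

Pd4 carries an aryl ring through C6, with fluorines on the carbons flanking C6, a phosphine through P3, and the hydroxyl oxygen O5 of a borate. Across the aryl ring from C6 sits a pyrazole fused to an aminopyrimidine, and a pyrazole nitrogen carries a sugar. Besides O5, B1 holds further hydroxyl groups and a thienyl ring through C2. The step reads: `[Pd+:4](<-[OH:5][B-:1](O)(O)[c:2]1sccc1)(<-[P:3](C(C)(C)C)(C)C(C)(C)C)[c:6]1c(F)cc(cc1F)-c1c2c(n(n1)[C@@H]1O[C@H](CO)[C@@H](O)[C@H]1O)ncnc2N>>[Pd:4](<-[P:3](C)(C(C)(C)C)C(C)(C)C)(<-[OH:5][B:1](O)O)([c:2]1sccc1)[c:6]1c(cc(-c2nn([C@H]3[C@@H]([C@H](O)[C@@H](CO)O3)O)c3c2c(ncn3)N)cc1F)F`. The step is the transmetalation of an aryl boronate to palladium. P3 belongs to di-tert-butylmethylphosphine. The drawing leaves it out, but C2 bridges B1 and Pd4 from the start. The bond Pd4-C2 is completed, and C2-B1 is lost. Behind both geometries and energies stands the neural network potential OrbMol v2.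

Working from the drawing alone, the forecaster read Pd4 as a cationic, electrophilic centre, kept hungry for electrons by the fluorines on the aryl group at C6. The forecaster took the bond C2-B1 to be long, polarized and electron-rich, as B1 already held a full tetrahedral set of neighbours, and judged the thienyl ring a good nucleophile at its carbon next to sulfur. As C2 already touched Pd4 at the open site opposite P3, little reorganization seemed necessary beyond a pyramidalizing ipso carbon and a ring tilting its pi face toward the metal. Against this the forecaster set the strain of the ring through Pd4, O5, B1 and C2 and the bulk of the phosphine opposite the incoming carbon, and concluded that the barrier was low yet not negligible. The saddle point was pictured as a carbon bridging palladium and boron, with the bond from Pd4 to C2 almost formed and C2-B1 clearly stretched. The forecaster judged the step clearly downhill, as charge separation collapsed, boron turned neutral and planar, and a strong palladium-aryl bond formed. Part of that gain was thought lost, the neutral boric acid being a weaker oxygen donor placed opposite C6.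

Barriers count from the starting form, as gas-phase electronic energy, save where noted. The calculated path holds a climb of 6.6 kcal/mol in electronic energy to the saddle point and a barrier of 5.5 kcal/mol in free energy at 298 K, low modes treated after Grimme. The path was followed from a single initial conformer. The forecast of 9.0 kcal/mol for the barrier in electronic energy was 2.4 kcal/mol too high. The second minimum sits 4.5 kcal/mol below the first in electronic energy; in free energy at 298 K, end minus start is -5.9 kcal/mol. For end minus start in electronic energy the guess was -14.0 kcal/mol, 9.5 kcal/mol too low. The end form faces a return barrier of 11.1 kcal/mol in electronic energy. The potential approximates ωB97M-V in def2-TZVPD.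

Around Pd4, C2 faces P3 and O5 faces C6 at the saddle. Attention turns next to the ring through Pd4, O5, B1 and C2. Before the step Pd4-C2 is 2.29 Å, at the transition state 2.14 Å, after the step 2.03 Å. For the forming bond at the transition state the forecast was 2.22 Å, 0.08 Å too long. C2-B1 is 1.67 Å before the step and 1.97 Å at the saddle point. The guess for the breaking bond at the saddle point, 1.90 Å, came out 0.07 Å too short. At the saddle point the total of the angles between the oxygens at B1 comes to 342°; it is 331° before the step and 360° after the step. The angle C2-Pd4-O5 reads 79° at the saddle point, against 71° before the step and 86° after the step. The remaining bonds at Pd4 complete the picture. Pd4-C6 runs from 1.99 Å through 1.98 Å at the transition state to 1.97 Å; Pd4-O5 is 2.12 Å before the step and 2.15 Å at the saddle point. Pd4-P3 comes to 2.31 Å at the saddle point, against 2.27 Å before the step and 2.38 Å after the step. Only this one step of the cycle was computed.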